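`C/[N:5]=[CH:4]/[O:8][c:6]1ccc(-c2cccc([N+](=O)[O-])c2)cn1`

C4 carries one hydrogen, a double bond to N5 and a single bond to O8. N5 carries a methyl group. O8 links C4 to C6, a carbon of a pyridine ring that stands next to the ring nitrogen, and across the ring from C6 sits a nitrophenyl group.

What does the step do to these atoms? The reaction as drawn is `C/[N:5]=[CH:4]/[O:8][c:6]1ccc(-c2cccc([N+](=O)[O-])c2)cn1>>C[N:5]([CH:4]=[O:8])[c:6]1ccc(-c2cccc([N+](=O)[O-])c2)cn1`. As drawn, from left to right, this step is a Chapman rearrangement. The new bond C6-N5 forms and C6-O8 breaks, while C4-N5 drops to a single bond and O8-C4 rises to a double bond.

What would one expect from the structures alone? The forecaster pictured the lone pair of N5 attacking C6 in a tight arrangement as O8 departs. The forecaster reasoned that the ring nitrogen next to C6 would take up the developing negative charge. It thought the nitrophenyl group would help in the same way, though more weakly. The forecaster expected a barrier eased by these groups and still costly for the tight arrangement. The forecaster reasoned that a carbonyl and an aryl amine would replace an imine and an aryl ether. It expected the strong carbonyl and the amide to make the step clearly downhill.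

How high is the barrier, then? Energies are given in electronic energy at ωB97M-V/def2-TZVP//B3LYP-D3(BJ)/def2-SVP in the gas phase and a barrier is counted from the reactant at its lowest located minimum, unless something else is named. The calculation finds a barrier of 38.5 kcal/mol in electronic energy above the reactant at its lowest located minimum at ωB97M-V/def2-TZVP//B3LYP-D3(BJ)/def2-SVP in the gas phase. The blind forecast of 32.0 kcal/mol for the barrier in electronic energy above the reactant at its lowest located minimum at ωB97M-V/def2-TZVP//B3LYP-D3(BJ)/def2-SVP in the gas phase came out 6.5 kcal/mol too low.

Where does the count begin? The minimum at the reactant end of the path is a starting point of its own, and from it the calculation arrives at a barrier of 39.0 kcal/mol in electronic energy above the minimum at the reactant end of the path at ωB97M-V/def2-TZVP//B3LYP-D3(BJ)/def2-SVP in the gas phase.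

What happens when the level changes on the same geometries? With the saddle point and the minima on both sides kept as optimised at B3LYP-D3(BJ)/def2-SVP, the barrier in electronic energy above the reactant at its lowest located minimum in the gas phase comes to 38.8 kcal/mol at B3LYP-D3(BJ)/def2-SVP, 39.5 kcal/mol at B3LYP/6-31G(d), 39.1 kcal/mol at B3LYP-D3(BJ)/6-31G(d), 36.6 kcal/mol at PBE0-D3(BJ)/def2-TZVP and 38.5 kcal/mol at ωB97M-V/def2-TZVP. Taken one at a time, set against B3LYP-D3(BJ)/def2-SVP, B3LYP/6-31G(d)//B3LYP-D3(BJ)/def2-SVP moves the barrier, counted from the reactant at its lowest located minimum, by 0.7 kcal/mol: the two values count as about the same; both barriers are in electronic energy in the gas phase. Likewise, set against B3LYP-D3(BJ)/def2-SVP, B3LYP-D3(BJ)/6-31G(d)//B3LYP-D3(BJ)/def2-SVP moves the barrier, counted from the reactant at its lowest located minimum, by 0.3 kcal/mol: the two values count as about the same; both barriers are in electronic energy in the gas phase. For the third comparison, set against B3LYP-D3(BJ)/def2-SVP, PBE0-D3(BJ)/def2-TZVP//B3LYP-D3(BJ)/def2-SVP lowers the barrier, counted from the reactant at its lowest located minimum, by 2.2 kcal/mol; both barriers are in electronic energy in the gas phase.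

What does a continuum medium do to the climb? With acetonitrile as the medium, going from the gas phase to a conductor-like polarizable continuum model of acetonitrile at B3LYP-D3(BJ)/def2-SVP, in electronic energy, lowers the barrier, counted from the reactant at its lowest located minimum, by 2.3 kcal/mol. The second acetonitrile model gives a figure of its own: going from the gas phase to the SMD (solvation model based on density) continuum model of acetonitrile at B3LYP-D3(BJ)/def2-SVP, in electronic energy, lowers the barrier, counted from the reactant at its lowest located minimum, by 2.9 kcal/mol. Toluene comes next, and going from the gas phase to a conductor-like polarizable continuum model of toluene at B3LYP-D3(BJ)/def2-SVP, in electronic energy, lowers the barrier, counted from the reactant at its lowest located minimum, by 1.3 kcal/mol. In the other toluene model, going from the gas phase to the SMD (solvation model based on density) continuum model of toluene at B3LYP-D3(BJ)/def2-SVP, in electronic energy, lowers the barrier, counted from the reactant at its lowest located minimum, by 1.8 kcal/mol.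

Where does the step lead? The step ends with a reaction energy that comes to -21.6 kcal/mol in electronic energy between the reactant and the product, each at its lowest located minimum at ωB97M-V/def2-TZVP//B3LYP-D3(BJ)/def2-SVP in the gas phase. The blind forecast of -18.0 kcal/mol for the reaction energy in electronic energy between the reactant and the product, each at its lowest located minimum at ωB97M-V/def2-TZVP//B3LYP-D3(BJ)/def2-SVP in the gas phase came out 3.6 kcal/mol too high. The path carries a reaction energy that comes to -21.0 kcal/mol in electronic energy between the minima at the two ends of the path at ωB97M-V/def2-TZVP//B3LYP-D3(BJ)/def2-SVP in the gas phase. The calculation also yields a reaction energy that comes to -25.1 kcal/mol in electronic energy between the minima at the two ends of the path at B3LYP-D3(BJ)/def2-SVP in the gas phase.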